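Before any energy is quoted, look at what is drawn. One partner is `[CH2:6]=[N+:5]=[N-:9]`: a methylene carbon C6, a central nitrogen N5 with a formal positive charge, and a terminal nitrogen N9 with a formal negative charge. The other is `CCO[C:4](C)=[CH2:1]`: C4 bears a methyl group and an ethoxy group, while C1 is an unsubstituted methylene end. The product is `CCO[C@:4]1(C)[CH2:6][N:5]=[N:9][CH2:1]1`, a ring of five atoms as drawn, in which C4 is a fully substituted carbon still holding the methyl and ethoxy groups.

Which bonds have to change? C6-C4 forms and N9-C1 forms, two new bonds in the same step. C4-C1 drops to a single bond, and C6-N5 drops to a single bond as well. At the saddle point the reacting atoms C6, N5, N9, C1 and C4 make up a ring of five atoms. The carbon end of the three-atom partner meets the substituted carbon C4, and the nitrogen end meets the methylene carbon C1.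

How high is the barrier for this ring closure, and how does the answer depend on the level that is asked? A number means nothing until its convention is fixed: unless something else is named, an energy here is an electronic energy at B3LYP-D3(BJ)/def2-SVP in the gas phase, and a barrier is counted from the separated molecules. The saddle point and the minima on both sides were optimised at B3LYP-D3(BJ)/def2-SVP, and every other level is a single point on those structures.

What does the geometry's own level say? The optimised structures yield a 20.3 kcal/mol barrier in electronic energy above the separated molecules at B3LYP-D3(BJ)/def2-SVP in the gas phase. And where does the step end? The same level has a -26.5 kcal/mol reaction energy in electronic energy between the separate, relaxed molecules of the two sides at B3LYP-D3(BJ)/def2-SVP in the gas phase.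

What remains when the dispersion term is left out, with the basis set unchanged? Then the answer is a 27.2 kcal/mol barrier in electronic energy above the separated molecules at B3LYP/def2-SVP//B3LYP-D3(BJ)/def2-SVP in the gas phase. Put as a shift, at B3LYP-D3(BJ)/def2-SVP, in electronic energy, the D3(BJ) dispersion term lowers the barrier, counted from the separated molecules, by 6.9 kcal/mol. For the product side this level has a -20.0 kcal/mol reaction energy in electronic energy between the separate, relaxed molecules of the two sides at B3LYP/def2-SVP//B3LYP-D3(BJ)/def2-SVP in the gas phase.

Next question: what does the other basis set give, with the dispersion term back in place? The single points come to a 22.8 kcal/mol barrier in electronic energy above the separated molecules at B3LYP-D3(BJ)/def2-TZVP//B3LYP-D3(BJ)/def2-SVP in the gas phase. By how much does that differ, and which way? Set against B3LYP-D3(BJ)/def2-SVP, B3LYP-D3(BJ)/def2-TZVP//B3LYP-D3(BJ)/def2-SVP raises the barrier, counted from the separated molecules, by 2.4 kcal/mol, both in electronic energy in the gas phase. The reaction energy there is a -22.5 kcal/mol reaction energy in electronic energy between the separate, relaxed molecules of the two sides at B3LYP-D3(BJ)/def2-TZVP//B3LYP-D3(BJ)/def2-SVP in the gas phase.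

One level is left to ask. Its reaction energy is a -32.0 kcal/mol reaction energy in electronic energy between the separate, relaxed molecules of the two sides at PBE0-D3(BJ)/def2-TZVP//B3LYP-D3(BJ)/def2-SVP in the gas phase. For the climb it returns a 21.6 kcal/mol barrier in electronic energy above the separated molecules at PBE0-D3(BJ)/def2-TZVP//B3LYP-D3(BJ)/def2-SVP in the gas phase. Against the geometry's own level, set against B3LYP-D3(BJ)/def2-SVP, PBE0-D3(BJ)/def2-TZVP//B3LYP-D3(BJ)/def2-SVP raises the barrier, counted from the separated molecules, by 1.3 kcal/mol, both in electronic energy in the gas phase.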